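`C[C:3](C(=[OH+])/[CH:5]=[CH:7]/C)=[CH2:6]`

One bond has to be made, C6-C7, and two carbon-carbon double bonds, C6-C3 and C5-C7, each have to give up one bond, in the cation `C[C:3](C(=[OH+])/[CH:5]=[CH:7]/C)=[CH2:6]>>C[C+:3]1C(O)=[CH:5][C@H:7](C)[CH2:6]1`. The step drawn here, read from left to right, is a Nazarov cyclisation.

The reactant carries a single positive charge. At its centre stands an unlabelled carbon, doubly bonded to an oxygen that bears a hydrogen and the formal positive charge. This central carbon carries two alkenyl arms. One arm begins at C3, which bears a methyl group and is doubly bonded to the terminal methylene carbon C6. The other arm begins at C5, a carbon with one hydrogen, doubly bonded to C7. C7 bears one hydrogen and a methyl group, and the double bond between C5 and C7 is drawn trans, with that methyl group opposite the central carbon. The two arm ends, C6 and C7, are the atoms to be joined, and in the reactant they are linked through a chain of five carbons: C6, C3, the central carbon, C5 and C7. C6 bears two hydrogens and C7 bears a methyl group, so the new bond joins an unsubstituted end to a substituted one.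

C6-C7 closes a five-membered carbocycle, while C6-C3 and C5-C7 each drop to a single bond. In the ring, the central carbon bears a neutral hydroxyl group and a new double bond to C5, which makes an enol unit. C3 bears its methyl group and the formal positive charge, and C7 is a stereocentre, drawn as one enantiomer.

Barriers from the reactant at its lowest located minimum, in electronic energy, in the gas phase, on geometries optimised at B3LYP-D3(BJ)/def2-SVP. The barrier of this step: 19.6 kcal/mol at B3LYP/def2-SVP; 18.2 kcal/mol at B3LYP-D3(BJ)/def2-SVP; the move, -1.4 kcal/mol. Eight of ten of the 130 steps of its class computed alike show a move between -2.3 kcal/mol and -0.6 kcal/mol, with a median of -1.5 kcal/mol: this step lies inside that span. What to allow for on a next step of this class computed alike: 0.9 kcal/mol around the barrier at B3LYP/def2-SVP with the class's median added, as in eight of ten or more of these steps. For this step the sum is 18.1 kcal/mol and the barrier at B3LYP-D3(BJ)/def2-SVP 18.2 kcal/mol: 0.1 kcal/mol apart, within the allowance; taken as it is, the barrier at B3LYP/def2-SVP misses that at B3LYP-D3(BJ)/def2-SVP by 1.4 kcal/mol; this step is itself among the 130 steps counted.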